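A student asks: when `C=CC=C` meets `O=CCF`, how do the endo and exo paths compare, and which has the lower barrier?

Let us begin with the drawing and take it slowly. In `FC[CH:6]=[O:9]` the carbonyl carbon C6 carries one hydrogen and a fluoromethyl group, and O9, at the other end of the double bond, carries no group at all. In `[CH2:8]=[CH:4][CH:2]=[CH2:7]` the atoms that will react are the two methylene ends, C8 and C7. C8 is joined to C4 and C7 is joined to C2, and the chain carries nothing but hydrogens. The fluoromethyl group is therefore the one substituent anywhere near the reacting atoms, and it stands on C6.

Now write the whole change out: `[CH2:8]=[CH:4][CH:2]=[CH2:7].FC[CH:6]=[O:9]>>FC[C@@H:6]1[CH2:8][CH:4]=[CH:2][CH2:7][O:9]1`. Two bonds form, C8-C6 and C7-O9. C4-C2 rises to a double bond. C8-C4 and C2-C7 each drop to a single bond, and C6-O9 drops to a single bond as well. The product, `FC[C@@H:6]1[CH2:8][CH:4]=[CH:2][CH2:7][O:9]1`, has a six-membered ring that holds one oxygen, and the fluoromethyl group stays on C6.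

Here is the fork, and it is an unusual one. Both paths make the very same bonds and end in the very same product. They go by different names, endo and exo, and on each path the reacting atoms form a ring of six atoms at the transition state.

Before any energy, consider what a forecaster would make of these structures. The forecaster reasoned that the fluoromethyl group had no pi system to offer the diene. It judged that the endo geometry would hold that group close to C4 and C2. It thought that the exo geometry would keep the group clear of the diene. The forecaster reasoned that the substituent on C6 would count for more than anything near O9. The forecaster expected that the exo path would have the lower barrier. It argued that one substituted methyl group would set the size of the gap between the two barriers.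

Energies are given in electronic energy at ωB97M-V/def2-TZVP//B3LYP-D3(BJ)/def2-SVP in the gas phase and a barrier is counted from the separated molecules, unless something else is named. The blind forecast that the exo path would have the lower barrier does not hold: the barrier in electronic energy above the separated molecules at ωB97M-V/def2-TZVP//B3LYP-D3(BJ)/def2-SVP in the gas phase on the endo path, 22.3 kcal/mol, is lower than that on the exo path, 24.0 kcal/mol.

Now the size of the gap. The blind forecast of 1.2 kcal/mol for the gap by which the exo path would lie below the other, both barriers taken in electronic energy above the separated molecules at ωB97M-V/def2-TZVP//B3LYP-D3(BJ)/def2-SVP in the gas phase, came out 2.9 kcal/mol too large.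

Let us put the two paths side by side. In the calculation, the barrier in electronic energy above the separated molecules at ωB97M-V/def2-TZVP//B3LYP-D3(BJ)/def2-SVP in the gas phase of the exo path lies 1.7 kcal/mol above that of the endo path. The endo path is favoured over the exo path, of the paths computed.

Next we can look at the transition states themselves, and for that we need two definitions. Bond orders are Wiberg bond orders in the IAO basis and charges are IAO charges, at B3LYP-D3(BJ)/def2-SVP. How far along does each saddle point stand? The transition state is central in both paths. And what of the four atoms that carry the new bonds? The two paths are about the same in the C8-C6 distance, the C7-O9 distance, the charge on C8, the charge on C7, the charge on C6 and the charge on O9, all at the transition state.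

Then we come to the far end of the reaction. Both paths end in `FC[C@@H]1CC=CCO1`, and the reaction energy in electronic energy between the separate, relaxed molecules of the two sides at ωB97M-V/def2-TZVP//B3LYP-D3(BJ)/def2-SVP in the gas phase on the endo path, -29.8 kcal/mol, and that on the exo path, -29.8 kcal/mol, are about the same.

One more look at the barriers remains, this time at the level used for the geometries. The barrier in electronic energy above the separated molecules at B3LYP-D3(BJ)/def2-SVP in the gas phase on the endo path, 16.4 kcal/mol, is lower than that on the exo path, 18.1 kcal/mol.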